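The 2-furyl member: `C[C:9]([O:8][C@H:5](c1ccco1)[CH:6]=[CH2:1])=[CH2:3]>>C[C:9](=[O:8])[CH2:3][CH2:1]/[CH:6]=[CH:5]/c1ccco1`

The 3-pyridyl member: `C[C:9]([O:8][C@H:5](c1cccnc1)[CH:6]=[CH2:1])=[CH2:3]>>C[C:9](=[O:8])[CH2:3][CH2:1]/[CH:6]=[CH:5]/c1cccnc1`

Taken from left to right as drawn, the one reaction is a Claisen-type [3,3]-sigmatropic rearrangement of an allyl vinyl or allyl aryl ether, sulfide or amine and so is the other.

Both reactions share their labelled atoms and their bond changes, and one account covers the 2-furyl member and the 3-pyridyl member. Left-hand side, in each: an ether. O8 links C5 to C9. C9 carries a methyl group and is double-bonded to the methylene carbon C3. C5 carries the ring group, a hydrogen and C6, and C6 is double-bonded to the methylene carbon C1. Right-hand side, in each: a ketone and a trans alkene in one open chain, with C9, C3, C1, C6 and C5 in a row. New on the right: C3-C1 forms, joining the two methylene ends. Gone from the left: O8-C5 breaks. C9-O8 rises to a double bond, and C5-C6 rises to a double bond. C3-C9 drops to a single bond, and C6-C1 drops to a single bond. The one changed group is the ring on C5: a 2-furyl group in the 2-furyl member, a 3-pyridyl group in the 3-pyridyl member. On both sides it sits directly on C5, an atom whose bonds change; on the right, C5 is an end of the alkene.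

The four numbers rest on the structures optimised at B3LYP-D3(BJ)/def2-SVP; both reaction energies are defined alike: the difference between the reactant and the product, each at its lowest located minimum, with the left-hand side subtracted; two reaction energies within 1.0 kcal/mol of each other are too close to call; otherwise the more negative one is named as the lower; the four reaction energies are electronic energies, computed for the gas phase.

The reaction energies at B3LYP-D3(BJ)/def2-SVP are -27.4 kcal/mol (the 2-furyl member) and -23.4 kcal/mol (the 3-pyridyl member), so that the 2-furyl member lies 4.0 kcal/mol lower.

The 2-furyl member's reaction energy at ωB97M-V/def2-TZVP amounts to -25.0 kcal/mol, the 3-pyridyl member's to -21.9 kcal/mol; the 2-furyl member's reaction energy is the lower of the two, by 3.1 kcal/mol.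

The difference, the 3-pyridyl member's reaction energy less the 2-furyl member's, is what a formal exchange would cost or give: the 3-pyridyl member's reaction forwards together with the 2-furyl member's backwards.

As the level changes, the 2-furyl member's reaction energy shifts by +2.4 kcal/mol, the 3-pyridyl member's by +1.5 kcal/mol; the difference reads +4.0 kcal/mol at B3LYP-D3(BJ)/def2-SVP and +3.1 kcal/mol at ωB97M-V/def2-TZVP and so changes by 0.9 kcal/mol.

The count for this class covers 1,459 pairs built from 1,490 reactions: the median shift of a reaction energy is 1.1 kcal/mol in size, the median change of a difference 0.7 kcal/mol; eight in ten differences change by 1.5 kcal/mol or less; a lower member can be named at B3LYP-D3(BJ)/def2-SVP in 1,071 pairs: at ωB97M-V/def2-TZVP the same member is lower in 929, the other in 1, and the call is too close in 141; that count includes this pair.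

Given a further pair from this class, take the difference at ωB97M-V/def2-TZVP to be its value at B3LYP-D3(BJ)/def2-SVP: within 1.5 kcal/mol of that value eight times out of ten; the lower member stays the lower in 929 of 1,071 pairs that can be ranked; single reaction energies are shifted more, but less than twice as much: 1.1 kcal/mol against 0.7 kcal/mol in the median; whether either level is right in itself, these counts do not say.

Carried over unchanged, this pair's difference would be off by 0.9 kcal/mol, within the 1.5 kcal/mol allowed; at B3LYP-D3(BJ)/def2-SVP as at ωB97M-V/def2-TZVP, the lower reaction energy belongs to the 2-furyl member.

How often such an estimate holds was counted on some computed cases of the class; for further cases it may hold less often.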